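Both reactions keep the same aldehyde, `CN(C)C(=O)CC=O`, with its dimethylamide group, and both close the same kind of ring. Drawn for the nitro member, the step is `O=[N+]([O-])/[CH:6]=[CH:2]/[CH:8]=[CH2:4].CN(C)C(=O)C[CH:7]=[O:5]>>CN(C)C(=O)C[C@@H:7]1[C@H:6]([N+](=O)[O-])[CH:2]=[CH:8][CH2:4][O:5]1`. The carbonyl carbon C7 and its oxygen O5 meet the two ends of a four-carbon chain: C6-C7 forms at one end, C4-O5 forms at the other, and a ring of six atoms results, with oxygen in it.

What differs? One group on C6. The nitro member starts from `O=[N+]([O-])/[CH:6]=[CH:2]/[CH:8]=[CH2:4]`, the hydrogen member from `[CH2:6]=[CH:2][CH:8]=[CH2:4]`, where C6 is a methylene end. C6 gains a bond in this step: the change sits directly on a reacting atom.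

Three things have to be known, and the drawing answers none of them. Does the group alter the barrier at all, and in which direction? Does it act on the bond at its own carbon, on the bond at the opposite end of the chain, or on both? And where does the step end in each member?

Any energy needs its convention: the setting, unless another is named: electronic energy, ωB97M-V/def2-TZVP//B3LYP-D3(BJ)/def2-SVP, the gas phase, with a barrier measured from the separated molecules. Each member's transition state is the endo one; the exo paths are not compared here. For the barrier, from the hydrogen member to the nitro member the barrier in electronic energy above the separated molecules at ωB97M-V/def2-TZVP//B3LYP-D3(BJ)/def2-SVP in the gas phase goes down by 2.9 kcal/mol, from 25.0 kcal/mol to 22.1 kcal/mol. A sceptic asks for a second level: the barrier in electronic energy above the separated molecules at B3LYP-D3(BJ)/def2-SVP in the gas phase for the hydrogen member, 19.7 kcal/mol, is higher than that for the nitro member, 15.4 kcal/mol.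

A barrier names no bond, and the two transition states have to be opened up, one bond at a time. The bond orders are of Wiberg's kind, in the IAO basis, at B3LYP-D3(BJ)/def2-SVP.

The bond at the substituted carbon comes up next. How long is C6-C7 in each member? C6-C7 at the transition state of the hydrogen member, 2.02 Å, is shorter than that bond at the transition state of the nitro member, 2.11 Å. Length is one measure; how much of its change in bond order has that bond made? The share of its change in bond order that C6-C7 has made at the transition state of the hydrogen member, 48%, and that at the transition state of the nitro member, 44%, are about the same.

Now the opposite end of the chain. What is the length of C4-O5? C4-O5 at the transition state of the nitro member, 1.92 Å, is shorter than that bond at the transition state of the hydrogen member, 2.05 Å. And its share of the change in bond order? The share of its change in bond order that C4-O5 has made at the transition state of the nitro member, 45%, is larger than that at the transition state of the hydrogen member, 35%.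

Within the nitro member, how do the two new bonds stand against each other? At the transition state of the nitro member, C4-O5 and C6-C7 are about equally far along. Where on the path do the saddle points lie? The transition state is central in both members.

There remains the end of the step. The reaction energy in electronic energy between the separate, relaxed molecules of the two sides at ωB97M-V/def2-TZVP//B3LYP-D3(BJ)/def2-SVP in the gas phase for the hydrogen member, -28.2 kcal/mol, is higher than that for the nitro member, -30.5 kcal/mol.

Which distance at the transition state goes with the barrier in this pair?

In this pair the lower barrier in electronic energy above the separated molecules at ωB97M-V/def2-TZVP//B3LYP-D3(BJ)/def2-SVP in the gas phase goes with the shorter C4-O5 distance at the transition state.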